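Start with what the forecaster could see, and what it could not. It had the two drawn molecules, the list of bonds that change, the method and the question. It had no number from the calculation. You are in the same position for the next few minutes, so look at the drawing with me: `CC[C:6](C)=[N+:5]=[N-:7].O=C[CH:3]=[CH2:9]>>CC[C@:6]1(C)[N:5]=[N:7][CH2:9][C@H:3]1C=O`.

Who is who? For the naming, partner A is `CC[C:6](C)=[N+:5]=[N-:7]`, which bears N5, C6 and N7, and partner B is `[CH2:9]=[CH:3]C=O`, which bears C3 and C9. C6 carries an ethyl and a methyl group and is double-bonded to N5, and N7 is the terminal nitrogen. In the other molecule, C3 bears the aldehyde group and C9 is the methylene end. The new bond C6-C3 forms, and the new bond N7-C9 forms as well, so a five-membered ring appears in the product `CC[C@:6]1(C)[N:5]=[N:7][CH2:9][C@H:3]1C=O`. C3-C9 drops to a single bond, and so does C6-N5.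

What did the forecaster make of this? The forecaster reasoned that the diazo carbon would normally seek the terminal alkene carbon. It reasoned that the pairing drawn here, carbon to the aldehyde-bearing carbon, should be the mismatched one. It also expected the doubly alkylated C6 to be pressed against the substituted alkene carbon. The forecaster concluded that the barrier should lie above that of the usual pairing, yet it thought the step would stay accessible. For the geometry, the forecaster argued that C6-C3 should be the longer of the two contacts, while it expected N7-C9 to be the shorter one. Finally, the forecaster judged that a ring closure releasing energy should have an early transition state.

Now to the calculation, geometry before energy. How many stages are there? Here the path has a single stage, and the saddle point carries a single imaginary frequency of 381i cm-1; its five reacting atoms form a ring, with the enal s-trans. Take the carbon-carbon contact: the optimised structure has C6-C3 measuring 2.33 Å at the transition state. On this distance, the forecast of 2.35 Å for C6-C3 came out 0.02 Å too long, which counts as a hit. And the nitrogen-carbon contact? There you find N7-C9 measuring 2.09 Å. The forecast of 2.10 Å for N7-C9 came out 0.01 Å too long, which counts as a hit. For scale, the finished ring shows C6-C3 measuring 1.57 Å at the product end of the path and N7-C9 measuring 1.49 Å.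

How far have the bonds come? You need a definition: by bond order is meant the Wiberg bond order in the IAO basis, by charge the IAO charge, at B3LYP-D3(BJ)/def2-SVP. With that in hand, C6-C3 stands at 31% of its change in bond order at the transition state, and N7-C9 stands at 40% of its change in bond order. Averaged, the two forming bonds have made 35% of their change in bond order on average. As to where the saddle point lies on the path, the blind forecast that the transition state would be early holds: the transition state is early.

Does charge move between the molecules? It does: partner A has given up 0.18 e of charge at the transition state. The frontier orbitals belong beside that number, and the gap from the HOMO of partner A to the LUMO of partner B at B3LYP-D3(BJ)/def2-SVP, 3.4 eV, is smaller than the gap from the HOMO of partner B to the LUMO of partner A at B3LYP-D3(BJ)/def2-SVP, 6.1 eV.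

Only now do we need energies, and a convention comes with them: the level is M06-2X/def2-TZVP//B3LYP-D3(BJ)/def2-SVP in the gas phase and the energies are given in electronic energy, unless something else is named; a barrier is counted from the separated molecules. What does the ring closure return overall? The computed answer is a -36.1 kcal/mol reaction energy in electronic energy between the separate, relaxed molecules of the two sides at M06-2X/def2-TZVP//B3LYP-D3(BJ)/def2-SVP in the gas phase. What does bending the two molecules into the saddle-point shape cost? At the level of the geometry, the 18.5 kcal/mol of electronic energy to distort partner A, the 7.1 kcal/mol of electronic energy to distort partner B and the electronic interaction energy of -22.6 kcal/mol between them add up to the barrier of 3.0 kcal/mol in electronic energy above the separated molecules at B3LYP-D3(BJ)/def2-SVP in the gas phase. How high is the climb at the level the question named? The calculation finds a 7.5 kcal/mol barrier in electronic energy above the separated molecules at M06-2X/def2-TZVP//B3LYP-D3(BJ)/def2-SVP in the gas phase. Against that number, the blind forecast of 17.0 kcal/mol for the barrier in electronic energy above the separated molecules at M06-2X/def2-TZVP//B3LYP-D3(BJ)/def2-SVP in the gas phase came out 9.5 kcal/mol too high.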